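Let us begin with the ring of five atoms in which the bonds change, and put the step on the board: `CC(=O)[C:3](C)=[N+:6]=[N-:1].CCC[C:2]#[N:8]>>CCC[C:2]1=[N:8][N:1]=[N:6][C@:3]1(C)C(C)=O`. Three of those atoms, C3, N6 and N1, come from the first molecule, a chain with a positive formal charge on N6 and a negative one on N1. C3 carries a methyl group and an acetyl group. The other two atoms, C2 and N8, are the cyano group of the second molecule, with a propyl chain on C2. The step drawn here, read from left to right, is a 1,3-dipolar cycloaddition of a diazo compound to a cyano group.

Reading the drawing, two bonds form: C3-C2 and N1-N8. C3-N6 drops to a single bond. C2-N8 is drawn triple on the left and double on the right. In the product, C3 is bonded to N6, C2, the methyl group and the acetyl group.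

What do we want to know? How high is the barrier of this step? From which starting point do we count it? What becomes of the number when we keep the geometries and change the level? And where does the step end?

We fix our convention now: energies are given in electronic energy at ωB97M-V/def2-TZVP//B3LYP-D3(BJ)/def2-SVP in the gas phase and a barrier is counted from the separated molecules, unless something else is named. On that footing the calculation gives a barrier of 24.1 kcal/mol at ωB97M-V/def2-TZVP//B3LYP-D3(BJ)/def2-SVP in the gas phase, in electronic energy, above the separated molecules.

Counted from the minimum at the reactant end of the path, the same saddle point has a barrier of 32.0 kcal/mol at ωB97M-V/def2-TZVP//B3LYP-D3(BJ)/def2-SVP in the gas phase, in electronic energy, above the complex of the two partners.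

How far apart do the two zeros lie at the level of the geometry optimisation? Counted from the complex of the two partners the barrier in electronic energy at B3LYP-D3(BJ)/def2-SVP in the gas phase is 9.9 kcal/mol higher than counted from the separated molecules. One caution: in a basis of this size each partner borrows the other's basis functions once the two are close, which lowers the complex and the transition state by a few kcal/mol against the separated molecules (basis-set superposition).

Now we hold the saddle point and the minima fixed and let the level vary. Side by side, the barrier in electronic energy above the separated molecules in the gas phase, always with the saddle point and the minima on both sides as optimised at B3LYP-D3(BJ)/def2-SVP, comes to 20.9 kcal/mol at B3LYP-D3(BJ)/def2-SVP, 27.7 kcal/mol at B3LYP/6-31G(d), 24.3 kcal/mol at ωB97X-D/6-311+G(d,p) and 24.1 kcal/mol at ωB97M-V/def2-TZVP. Next we take each level against the one that made the geometries. From B3LYP-D3(BJ)/def2-SVP to B3LYP/6-31G(d)//B3LYP-D3(BJ)/def2-SVP the barrier, counted from the separated molecules, rises by 6.8 kcal/mol; both barriers are in electronic energy in the gas phase. In the same comparison, from B3LYP-D3(BJ)/def2-SVP to ωB97X-D/6-311+G(d,p)//B3LYP-D3(BJ)/def2-SVP the barrier, counted from the separated molecules, rises by 3.4 kcal/mol; both barriers are in electronic energy in the gas phase.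

Where does the step lead? The path closes with a reaction energy of 0.2 kcal/mol at ωB97M-V/def2-TZVP//B3LYP-D3(BJ)/def2-SVP in the gas phase, in electronic energy, between the minima at the two ends of the path. The geometry optimisation gives a reaction energy of 6.2 kcal/mol at B3LYP-D3(BJ)/def2-SVP in the gas phase, in electronic energy, between the minima at the two ends of the path.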